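Which bonds change in this step of a single molecule, and what barrier does it have? In `[H]/N=[C:3](/N)[N:7](N)/[C:1](N)=[N:8]/C>>[H]/N=[C:3](/N)[N:8](C)/[C:1](N)=[N:7]/N`, an amino group sits on N7 and a methyl group on N8, and C1, the carbon between these two nitrogens, carries an amino group of its own. What changes in this step is this: a carbon-nitrogen bond forms, a carbon-nitrogen bond breaks, a carbon-nitrogen single bond becomes a double bond and a carbon-nitrogen double bond becomes a single bond; the class of this step holds steps that start from one molecule, taken from a public data set and computed anew, that share one pattern of such changes with it. In the steps of one class the same bonds change and the same ones share an atom; the members have at most 9 non-hydrogen atoms. The reactant is an open chain in which N7 links two carbons, C3 and C1, and bears a third single bond to its amino nitrogen. C3 carries a single bond to an amino group and a double bond to an imino nitrogen with one hydrogen on it. C1 is doubly bonded to N8, and N8 has the methyl group as its one further substituent. C3 and N8 are three bonds apart, joined through N7 and C1. In this step C3-N8 forms and N7-C3 breaks. In the same step N7-C1 rises to a double bond and C1-N8 drops to a single bond. At the saddle point C1, N7, C3 and N8 form a ring of four atoms. In the product, N8 bears the methyl group, C1 and C3, and N7 bears its amino group and a double bond to C1. One level throughout, B3LYP-D3(BJ)/def2-SVP, geometries and harmonic frequencies included; 298.15 K, an ideal gas at 1 atm; in this class one molecule passes through the saddle point; each barrier is taken from the minimum at the reactant end of the path. From electronic to Gibbs free energy a barrier adds three changes: zero-point energy, thermal enthalpy, and entropy times minus the temperature. For this step the calculation gives 49.6 kcal/mol in electronic energy and 47.6 kcal/mol in free energy: its correction is -2.0 kcal/mol. A lone molecule gives up neither its translation nor much of its rotation on the way up, so the entropy term stays small: -0.1 kcal/mol. -1.8 kcal/mol is the median correction over 76 of the class's steps, and -3.2 kcal/mol to -0.7 kcal/mol holds four in five of them; the step told here lies inside that range. A margin of 1.4 kcal/mol around the electronic barrier less 1.8 kcal/mol took in at least four in five of these steps: keep it for a further step. The rule's answer for this step is 47.8 kcal/mol, the calculated barrier 47.6 kcal/mol; they part by 0.2 kcal/mol: inside the margin.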